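In `[N-:3]=[N+:2]=[O:8].CCC[C:5](C)=[CH2:4]>>CCC[C@:5]1(C)[O:8][N:2]=[N:3][CH2:4]1`, the alkene carries a methyl group and a propyl group on C5, and its other carbon, C4, is a methylene end with only hydrogens on it. Nitrous oxide is a chain of three atoms: O8 at one end, N2 in the centre with a formal positive charge, and N3 at the other end with a formal negative charge. Both ends of this chain add to the carbon-carbon double bond: O8-C5 forms at the oxygen end, and N3-C4 forms at the nitrogen end. In the same step, C5-C4 drops to a single bond and O8-N2 drops to a single bond. The product is a neutral ring of five atoms. In that ring, C5 is a stereocentre that now bears O8, and C4 now bears N3.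

32 reactions that we have computed ourselves make up a card (a summary in numbers, counted over reactions of one class) of this reaction's class: each is, as drawn, a 1,3-dipolar cycloaddition of nitrous oxide to an alkene; they all pair nitrous oxide with N-allylmaleimide, or a monosubstituted or 1,1-disubstituted alkene; for each the path counted is the one that bonds the substituted carbon of the alkene to the oxygen end of the dipole. Measured from the separated molecules, every barrier here is an electronic energy at ωB97M-V/def2-TZVP//B3LYP-D3(BJ)/def2-SVP in the gas phase. Eight of ten barriers of the card lie between 27.0 kcal/mol and 28.4 kcal/mol; the median is 27.8 kcal/mol. On its own members, one left out at a time, the card's estimate errs by 0.6 kcal/mol on the mean and stays within two kcal/mol for 97% of them. Estimated from the other members alone, this reaction's barrier is 27.8 kcal/mol. Computed for this reaction itself, the barrier is 27.7 kcal/mol. Of the card's barriers eight in ten fill a range, and this one lies inside it. At 0.1 kcal/mol too high, the estimate's miss is smaller than the card's mean error of 0.6 kcal/mol. At the saddle point, O8-C5 measures 2.11 Å to 2.23 Å in eight of ten of the card's reactions, 2.12 Å by the card's estimate and 2.15 Å in the calculation; N3-C4 measures 1.91 Å to 2.01 Å in eight of ten of the card's reactions, 1.97 Å by the card's estimate and 2.01 Å in the calculation.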